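`c1ccc([N-:6][N+:8]#[CH:9])cc1.O=C[CH:3]=[CH2:5]`

C9-C5 and N6-C3 are the bonds to be made in `c1ccc([N-:6][N+:8]#[CH:9])cc1.O=C[CH:3]=[CH2:5]>>O=C[C@H:3]1[N:6](c2ccccc2)[N:8]=[CH:9][CH2:5]1`, but which bonds give something up for them?

The step drawn here, read from left to right, is a 1,3-dipolar cycloaddition of a nitrile imine to an alkene.

Nothing is broken outright in the drawing. C9-N8, drawn triple in the left-hand molecule, drops to a double bond, and C5-C3, the double bond of the alkene, drops to a single bond.

Now take each molecule in turn. The left-hand molecule, `[CH:9]#[N+:8][N-:6]c1ccccc1`, is a chain of C9, N8 and N6 with a phenyl group on N6. C9 at its open end bears one hydrogen, N8 carries a formal positive charge, and N6 carries a formal negative charge. The alkene, `[CH2:5]=[CH:3]C=O`, has two hydrogens on its methylene end C5, while C3 bears one hydrogen and an aldehyde group.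

The product, `O=C[C@@H:3]1[CH2:5][CH:9]=[N:8][N:6]1c1ccccc1`, is a neutral molecule with a ring of five atoms, which runs C3, N6, N8, C9, C5. The formal charges on N6 and N8 are gone. C3 is a stereocentre in the product, with the aldehyde group, one hydrogen, N6 and C5 on it.

The two levels differ in how the energy is computed, not in the structures: the geometries are those of B3LYP-D3(BJ)/def2-SVP; all energies are electronic energies in the gas phase; a reaction energy is the difference between the separate, relaxed molecules of the two sides.

This step's reaction energy is -60.6 kcal/mol at B3LYP-D3(BJ)/def2-SVP and -65.8 kcal/mol at ωB97M-V/def2-TZVP; the shift is -5.2 kcal/mol.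

Over 323 counted steps of this class, the median shift is -5.1 kcal/mol and eight of ten fall between -6.4 kcal/mol and -2.9 kcal/mol; among those counted, this step lies inside that span.

For a further step in this class, the class's rule gives that step's reaction energy at ωB97M-V/def2-TZVP as the one at B3LYP-D3(BJ)/def2-SVP less 5.1 kcal/mol, usually to within 2.2 kcal/mol, that span's farthest reach from its median; what the margin covers is the shift's spread among the counted steps, not the error of either level.

Worked on this step, -60.6 kcal/mol less 5.1 kcal/mol makes -65.7 kcal/mol; the value computed at ωB97M-V/def2-TZVP is -65.8 kcal/mol; the difference, 0.1 kcal/mol, is inside the margin.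

How often such an estimate holds was counted on some computed cases of the class; for further cases it may hold less often.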